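`CC(C)[N:8]=[N+:4]=[N-:7].C/[CH:1]=[CH:9]/C=O>>CC(C)[N:8]1[N:4]=[N:7][C@@H:1](C)[C@@H:9]1C=O`

`Fc1c(F)c(F)c([N:8]=[N+:4]=[N-:7])c(F)c1F.C/[CH:1]=[CH:9]/C=O>>C[C@@H:1]1[N:7]=[N:4][N:8](c2c(F)c(F)c(F)c(F)c2F)[C@H:9]1C=O`

Taken from left to right as drawn, each of the two reactions is a 1,3-dipolar cycloaddition of an azide to an alkene.

The single change between the two structures is the group on N8: isopropyl in the isopropyl member, pentafluorophenyl in the pentafluorophenyl member. On the left-hand side of each reaction stand two separate molecules. One is the azide, a chain of the three nitrogen atoms N8, N4 and N7, with a positive formal charge on the central N4 and a negative one on the terminal N7. The other is the alkene, whose double bond C9-C1 carries an aldehyde group on C9 and a methyl group on C1. On the right-hand side stands one molecule, a five-membered ring that runs from N8 through N4, N7, C1 and C9 back to N8. This side has two bonds that the left-hand side lacks: N8-C9 and N7-C1. The double bond C9-C1 drops to a single bond, as does the double bond N8-N4, and the formal charges on N4 and N7 are gone. The isopropyl group is attached to N8 through its central carbon. The pentafluorophenyl group is attached through one carbon of a six-membered ring, and each of the other five ring carbons bears a fluorine atom. On the left-hand side the changed group sits on N8, the end of the azide chain opposite N7. On the right-hand side it sits on the same atom, now a ring atom bonded to N4 and C9, so on both sides it stands directly on an atom whose bonds change.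

What is compared throughout is the electronic reaction energy at B3LYP-D3(BJ)/def2-SVP; reaction energies are ranked with their signs, the more negative being the lower, and not ranked at 1.0 kcal/mol or less apart; both reaction energies are defined alike: the difference between the separate, relaxed molecules of the two sides, with the left-hand side subtracted; structures are not part of the comparison: reactants and products are the gas-phase ones in both media.

The reaction energies in the gas phase are -23.6 kcal/mol (the isopropyl member) and -21.8 kcal/mol (the pentafluorophenyl member); the two differ by 1.8 kcal/mol, with the isopropyl member the lower.

In a conductor-like polarizable continuum model of toluene the reaction energy of the isopropyl member is -23.5 kcal/mol and that of the pentafluorophenyl member -22.4 kcal/mol; the difference comes to 1.1 kcal/mol, and the lower value belongs to the isopropyl member.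

The difference, the pentafluorophenyl member's reaction energy less the isopropyl member's, is what a formal exchange would cost or give: the pentafluorophenyl member's reaction forwards together with the isopropyl member's backwards.

On going from the gas phase to the conductor-like model of toluene the reaction energy of the isopropyl member shifts by +0.1 kcal/mol, the one of the pentafluorophenyl member by -0.6 kcal/mol; the difference was +1.8 kcal/mol and becomes +1.1 kcal/mol: a change of 0.7 kcal/mol.

The count for this class covers 837 pairs built from 758 reactions: 0.3 kcal/mol is the median size of a difference's change, 0.5 kcal/mol that of a reaction energy's shift; in eight pairs out of ten the change is 0.7 kcal/mol or less; a lower member is named in the gas phase in 574 pairs; in the conductor-like model of toluene that member stays lower in 541, gives way in none, and the call is too close in 33; the pairs counted for the class include this pair.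

Looking ahead to the next pair of this class, the difference in the conductor-like model of toluene can be put equal to the one in the gas phase, a rule that is off by 0.7 kcal/mol or less eight times out of ten; of the 574 ranked pairs the ranking survives in 541; single reaction energies are shifted more, but less than twice as much: 0.5 kcal/mol against 0.3 kcal/mol in the median; whether the continuum model is right in itself, these counts do not say.

This pair's own difference changes by 0.7 kcal/mol between the two settings, within the rule's 0.7 kcal/mol; and the isopropyl member keeps the lower reaction energy from the gas phase to the conductor-like model of toluene.

How often such an estimate holds was counted on some computed cases of the class; for further cases it may hold less often.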